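What exactly changes in this molecule during this step, and how high is its barrier? Let us begin by reading the groups off the reaction as drawn: `COC(=O)[C:6](C(=O)OC)([CH3:7])[O:1][C:8](SC)=[S:9]>>COC(=O)[C:6](C(=O)OC)=[CH2:7].CS[C:8](=[O:1])[SH:9]`. As drawn, from left to right, this step is a Chugaev elimination.

Take the reactant first, `COC(=O)[C:6](C(=O)OC)([CH3:7])[O:1][C:8](SC)=[S:9]`, and look at its central carbon. C6 bears four groups: two methyl ester groups, the methyl group C7 and the oxygen O1. There is no hydrogen on C6 itself, and the hydrogen that moves, H7, is one of the three on the neighbouring carbon C7. O1 links C6 to C8, the thiocarbonyl carbon. C8 has a double bond to the sulfur S9 and a single bond to a methylthio group. Neither ester group has a bond that changes, and the same is true of the methylthio group.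

Now go through the bonds one at a time. Two bonds break: H7-C7 breaks, and C6-O1 breaks, which parts the reactant into two molecules. One bond forms, H7-S9. At the saddle point the reacting atoms form a ring of six atoms, running through H7, C7, C6, O1, C8 and S9.

What is new in `[CH2:7]=[C:6](C(=O)OC)C(=O)OC` is its carbon-carbon double bond: C7-C6 rises to a double bond, C7 is now a methylene end, and C6 bears the two ester groups. In `CS[C:8](=[O:1])[SH:9]`, O1-C8 rises to a double bond, C8-S9 drops to a single bond, and S9 now bears the former H7, with the methylthio group on C8 as before.

Gas phase, electronic energies, barriers from the reactant at its lowest located minimum; the geometries come from B3LYP-D3(BJ)/def2-SVP. From M06-2X/def2-TZVP to ωB97M-V/def2-TZVP this step's barrier goes from 45.8 kcal/mol to 43.9 kcal/mol: by -1.9 kcal/mol. That move has a median of -1.6 kcal/mol in its class (41 steps computed alike) and runs from -2.0 kcal/mol to -1.1 kcal/mol in eight of ten: this step lies inside that span. A next step of this class computed alike: its barrier at M06-2X/def2-TZVP plus the class's median, give or take 0.5 kcal/mol, is what to expect at ωB97M-V/def2-TZVP: it held in eight of ten or more of these steps. Tried on this step: 44.2 kcal/mol expected, 43.9 kcal/mol found at ωB97M-V/def2-TZVP: off by 0.3 kcal/mol, inside the allowance.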